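In `[CH2:3]=[CH:8][CH2:5][O:1][S@:4](=O)C1CCC1`, S4 carries a cyclobutyl group, a doubly bonded oxygen and O1. From O1 the chain runs to the methylene carbon C5 and on to C8, which is double-bonded to the terminal methylene carbon C3. Apart from their hydrogens, C5, C8 and C3 carry no substituents. The step as drawn is `O=[S@:4](C1CCC1)[O:1][CH2:5][CH:8]=[CH2:3]>>O=[S@@:4](C1CCC1)([CH2:3][CH:8]=[CH2:5])=[O:1]`.

The step drawn here, read from left to right, is a [2,3] rearrangement of an allyl sulfinate to an allyl sulfone.

Reading the two structures, C3-S4 forms and C5-O1 breaks. C8-C5 rises to a double bond, C3-C8 drops to a single bond, and O1-S4 rises to a double bond. The carbon bonded to oxygen in the reactant is C5 and the carbon bonded to sulfur in the product is C3, so the allyl unit changes its point of attachment from one end to the other. Does an intermediate interrupt these changes, or does one transition state carry them all? On this point, the path has a single stage.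

At the transition state the reacting atoms form a ring of five atoms. How long are the two bonds there? The optimised structure has C3-S4 at 2.54 Å and C5-O1 at 2.05 Å at the transition state. For reference, the carbon-oxygen bond starts with a C5-O1 distance of 1.43 Å at the reactant end of the path, and the new carbon-sulfur bond ends with a C3-S4 distance of 1.84 Å at the product end of the path.

For the bonding itself, the charges are IAO charges and the bond orders are of Wiberg's kind, in the IAO basis, at B3LYP-D3(BJ)/def2-SVP. How far has each of the two bonds come? The saddle point shows a C3-S4 bond order of 0.23 at the transition state and a C5-O1 bond order of 0.37. C3-S4 has covered 30% of the way to its product bond order, and C5-O1 has covered 61% of the way to its product bond order. As for the sequence, along the path C3-S4 lags behind C5-O1. Where does this place the saddle point between reactant and product? On average the two forming and breaking bonds stand at 46% of their change in bond order at the transition state, and the transition state is central.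

What becomes of the charge at the two ends of the breaking bond? The calculation places a charge of -0.57 e on O1 at the reactant end of the path and a charge of -0.75 e on O1 at the transition state. The matching pair for the carbon end is a charge of -0.04 e on C5 at the reactant end of the path and a charge of -0.11 e on C5 at the transition state.

How high is the step, and where does it end? As a convention, energies are given in electronic energy at ωB97M-V/def2-TZVP//B3LYP-D3(BJ)/def2-SVP in the gas phase and a barrier is counted from the reactant at its lowest located minimum, unless something else is named. The calculation gives a barrier of 37.2 kcal/mol in electronic energy above the reactant at its lowest located minimum at ωB97M-V/def2-TZVP//B3LYP-D3(BJ)/def2-SVP in the gas phase. The balance of the step is a reaction energy of -10.6 kcal/mol in electronic energy between the reactant and the product, each at its lowest located minimum at ωB97M-V/def2-TZVP//B3LYP-D3(BJ)/def2-SVP in the gas phase.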